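`Br[C@@H:2]1[CH2:3][C:9](c2ccccc2)=[N:6]1>>Br/[CH:2]=[N:6]/[C:9](c1ccccc1)=[CH2:3]`

`Cl[C@H:2]1[CH2:3][C:9](c2ccccc2)=[N:6]1>>Cl/[CH:2]=[N:6]/[C:9](c1ccccc1)=[CH2:3]`

Taken from left to right as drawn, the one reaction is a four-electron ring opening of a 1-azetine and so is the other.

The bromo member and the chloro member share one frame: each has a four-membered ring with a phenyl group on its left-hand side and an open chain on its right-hand side. In the ring, N6 is joined to C2 by a single bond and to C9 by a double bond, C3 is a methylene carbon between C2 and C9, and the phenyl group stands on C9. The chain on the right-hand side runs from C2 through N6 and C9 to C3, a terminal methylene carbon. In both reactions C3-C2 breaks, so the ring is gone. N6-C2 rises to a double bond. C3-C9 rises to a double bond. C9-N6 drops to a single bond. The one group changed from one member to the other is the halogen on C2: a bromine atom in the bromo member, a chlorine atom in the chloro member. On the left-hand side, C2 carries this group, one hydrogen, C3 and N6. On the right-hand side, C2 carries this group, one hydrogen and N6. On each side the group thus stands on an atom whose bonds change.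

The structures of reactants and products were optimised once, at B3LYP-D3(BJ)/def2-SVP, and both levels use them; a reaction energy is, for both members, the difference between the reactant and the product, each at its lowest located minimum, left-hand side subtracted from right-hand side; lower means further towards the negative; at 1.0 kcal/mol or less apart, two reaction energies are too close to call; gas phase and electronic energy are common to the four reaction energies.

The reaction energies at B3LYP-D3(BJ)/def2-SVP are -3.1 kcal/mol (the bromo member) and -4.5 kcal/mol (the chloro member); the chloro member's reaction energy is the lower of the two, by 1.4 kcal/mol.

Taken at ωB97M-V/def2-TZVP, the reaction energy is 1.5 kcal/mol in the bromo member's case and 0.4 kcal/mol in the chloro member's: the chloro member is lower in reaction energy by 1.1 kcal/mol.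

Subtracting the bromo member's reaction energy from the chloro member's gives the energy of a formal exchange: the chloro member's reaction forwards, the bromo member's backwards.

Between B3LYP-D3(BJ)/def2-SVP and ωB97M-V/def2-TZVP the shifts in reaction energy are +4.6 kcal/mol for the bromo member, +4.9 kcal/mol for the chloro member; with its sign, the difference is -1.4 kcal/mol before and -1.1 kcal/mol after the change, 0.3 kcal/mol apart.

For 399 pairs from 336 reactions of the class, a reaction energy shifts by 5.2 kcal/mol in the median, a difference by 0.8 kcal/mol (sizes only); eight in ten differences change by 1.6 kcal/mol at most; 308 pairs can be ranked at B3LYP-D3(BJ)/def2-SVP, and at ωB97M-V/def2-TZVP the ranking is unchanged in 261, reversed in none and lost, as too close, in 47; this pair is part of that count.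

In the case of one more pair from this class, the difference at B3LYP-D3(BJ)/def2-SVP is kept as the estimate at ωB97M-V/def2-TZVP, with 1.6 kcal/mol either way covering eight cases out of ten; of the 308 ranked pairs the ranking survives in 261; the 0.8 kcal/mol of a difference compares with 5.2 kcal/mol for a reaction energy on its own: at least double; the 1.6 kcal/mol reflects how the differences scatter, not how accurate either level is.

Carried over unchanged, this pair's difference would be off by 0.3 kcal/mol, within the 1.6 kcal/mol allowed; the ranking is the same both times: the chloro member lies lower at B3LYP-D3(BJ)/def2-SVP and at ωB97M-V/def2-TZVP.

How often such an estimate holds was counted on some computed cases of the class; for further cases it may hold less often.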